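The reacting atoms and the groups on them can be read from the difluoromethyl member, `C/[C:3](C1OCCO1)=[S+:7]\[O-:8].FC(F)[C:9]#[CH:2]>>C[C@@:3]1(C2OCCO2)[S:7][O:8][C:9](C(F)F)=[CH:2]1`. In `C/[C:3](C1OCCO1)=[S+:7]\[O-:8]`, C3 carries a methyl group and a saturated five-membered ring with two oxygen atoms. C3 is double-bonded to S7, which bears a formal positive charge and holds O8, with its formal negative charge. The alkyne `FC(F)[C:9]#[CH:2]` has a hydrogen on C2 and the difluoromethyl group on C9. All four members share the partner that holds C3.

Two bonds form in each member, C3-C2 and O8-C9, and the reacting atoms form a ring of five atoms at the transition state. In the drawn product, C3-S7 drops to a single bond, and C2-C9, a triple bond in the alkyne, becomes a double bond.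

The members differ only in the group on C9, and that group stands directly on a reacting atom. Two of the alkynes carry fluorine on the carbon bound to C9: `[CH:2]#[C:9]C(F)F` and the trifluoromethyl member's `[CH:2]#[C:9]C(F)(F)F`. In the cyanomethyl member's `[CH:2]#[C:9]CC#N`, the carbon bound to C9 carries a cyano group. In the methyl member's `C#CC`, that carbon bears hydrogens alone. How high does the barrier stand for each group, and which other quantity changes along with it?

Energies enter at this point: here the level is ωB97M-V/def2-TZVP//B3LYP-D3(BJ)/def2-SVP in the gas phase, energies are told in electronic energy and a barrier is measured from the separated molecules, save where something else is named. For the two fluorinated groups, the barrier in electronic energy above the separated molecules at ωB97M-V/def2-TZVP//B3LYP-D3(BJ)/def2-SVP in the gas phase for the difluoromethyl member, 20.2 kcal/mol, and that for the trifluoromethyl member, 20.6 kcal/mol, are about the same. Turning to the remaining pair, the barrier in electronic energy above the separated molecules at ωB97M-V/def2-TZVP//B3LYP-D3(BJ)/def2-SVP in the gas phase for the cyanomethyl member, 21.6 kcal/mol, is lower than that for the methyl member, 24.0 kcal/mol. Across the four members the calculation gives a range of 3.8 kcal/mol between the lowest and the highest value of the barrier in electronic energy above the separated molecules at ωB97M-V/def2-TZVP//B3LYP-D3(BJ)/def2-SVP in the gas phase in the series.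

Does the energy of the whole reaction change from member to member along with the barrier? The calculation ranks the four, in rising order of the reaction energy in electronic energy between the separate, relaxed molecules of the two sides at ωB97M-V/def2-TZVP//B3LYP-D3(BJ)/def2-SVP in the gas phase: the cyanomethyl member, -56.9 kcal/mol, and the trifluoromethyl member, -56.9 kcal/mol, and the difluoromethyl member, -56.2 kcal/mol, about the same; the methyl member, -53.5 kcal/mol.

How far have the two new bonds come at the saddle point? Bond orders are Wiberg bond orders in the IAO basis and charges are IAO charges, at B3LYP-D3(BJ)/def2-SVP. In the calculation, the transition state is early in all four members. C3-C2 stands at 34% of its change in bond order at the transition state of the trifluoromethyl member, and O8-C9 stands at 27% of its change in bond order. C3-C2 stands at 39% of its change in bond order at the transition state of the methyl member, and O8-C9 stands at 23% of its change in bond order. At the transition state of the methyl member, O8-C9 is less advanced than C3-C2.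

The charges remain, beginning with the atom that bears the varied group. The computed values run in rising order of the charge on C9 at the transition state: the trifluoromethyl member, -0.03 e; the difluoromethyl member, 0.00 e; the cyanomethyl member, 0.05 e, and the methyl member, 0.06 e, about the same. Does the charge on C9 go along with the barrier?

Among the four members, in every pair that differs in both, the lower barrier in electronic energy above the separated molecules at ωB97M-V/def2-TZVP//B3LYP-D3(BJ)/def2-SVP in the gas phase goes with the more negative charge on C9 at the transition state; in one further pair the barrier differs though that charge does not.

The charge on O8 comes next. The optimised structures carry -0.68 e on O8 at the transition state of the trifluoromethyl member and -0.70 e on O8 at the transition state of the difluoromethyl member. The two remaining members carry -0.73 e on O8 at the transition state of the cyanomethyl member and -0.74 e on O8 at the transition state of the methyl member. Does the charge on O8 go along with the barrier?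

Among the four members, in every pair that differs in both, the lower barrier in electronic energy above the separated molecules at ωB97M-V/def2-TZVP//B3LYP-D3(BJ)/def2-SVP in the gas phase goes with the less negative charge on O8 at the transition state; in one further pair the barrier differs though that charge does not.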